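How high is the barrier of this step, when one saddle point seems to carry several numbers?

Begin with what the drawing shows: `C[N:3]=[N+:6]=[N-:1].COc1cccc([C:7]#[CH:2])c1>>COc1cccc(-[c:7]2[n:3](C)[n:6][n:1][cH:2]2)c1`. In the azide, N3 carries a methyl group, N6 is the central nitrogen and N1 is the terminal one. In the alkyne, C7 carries the aryl ring, with its methoxy group meta to the triple bond, and C2 carries only hydrogen. Two bonds form, N3-C7 and N1-C2. A five-membered ring results, and the methyl group and the aryl ring stand on neighbouring ring atoms.

As drawn, from left to right, this step is a 1,3-dipolar cycloaddition of an azide to an alkyne.

The forecaster reasoned that an alkyl azide and an uncatalysed alkyne should react slowly. It expected this orientation to cost a little extra, because the methyl and aryl groups would get in each other's way as the ring formed. The forecaster reasoned that pi bonds would be traded for new sigma bonds and a triazole ring, so the step should release much energy. It expected the neighbouring methyl and aryl groups to trim that release slightly.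

Now to the energies: what follows is electronic energy at ωB97M-V/def2-TZVP on geometries from B3LYP-D3(BJ)/def2-SVP in the gas phase, with each barrier counted from the separated molecules, wherever nothing else is named. The calculation gives the step a barrier of 18.7 kcal/mol at ωB97M-V/def2-TZVP//B3LYP-D3(BJ)/def2-SVP in the gas phase, in electronic energy, above the separated molecules. The blind forecast of 27.0 kcal/mol for the barrier in electronic energy above the separated molecules at ωB97M-V/def2-TZVP//B3LYP-D3(BJ)/def2-SVP in the gas phase was 8.3 kcal/mol too high.

With zero-point energy included, the step carries a barrier of 19.4 kcal/mol at ωB97M-V/def2-TZVP//B3LYP-D3(BJ)/def2-SVP in the gas phase, in electronic energy with zero-point energy, above the separated molecules. Enthalpy brings a barrier of 19.0 kcal/mol at ωB97M-V/def2-TZVP//B3LYP-D3(BJ)/def2-SVP in the gas phase, in enthalpy, above the separated molecules. The free energy of activation is the free-energy difference between the saddle point and the starting molecules, the quantity that governs the rate of the step. In free energy the step shows a barrier of 31.5 kcal/mol at ωB97M-V/def2-TZVP//B3LYP-D3(BJ)/def2-SVP in the gas phase, in free energy (harmonic, 1 atm), above the separated molecules. With the low modes treated separately, it shows a barrier of 32.4 kcal/mol at ωB97M-V/def2-TZVP//B3LYP-D3(BJ)/def2-SVP in the gas phase, in free energy (low modes after Grimme, 1 atm), above the separated molecules. The standard state is the last setting, and the harmonic treatment then gives a barrier of 29.6 kcal/mol at ωB97M-V/def2-TZVP//B3LYP-D3(BJ)/def2-SVP in the gas phase, in free energy (harmonic, 1 M), above the separated molecules. The low-mode treatment in that state gives a barrier of 30.5 kcal/mol at ωB97M-V/def2-TZVP//B3LYP-D3(BJ)/def2-SVP in the gas phase, in free energy (low modes after Grimme, 1 M), above the separated molecules.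

So far every count began at the separated molecules. The two partners also form a complex, and that minimum at the reactant end of the path offers a second zero. Counted from it, the step shows a barrier of 24.2 kcal/mol at ωB97M-V/def2-TZVP//B3LYP-D3(BJ)/def2-SVP in the gas phase, in electronic energy, above the complex of the two partners. Counted from the complex of the two partners the barrier in electronic energy at B3LYP-D3(BJ)/def2-SVP in the gas phase is 7.1 kcal/mol higher than counted from the separated molecules. One caution: in a basis of this size each partner borrows the other's basis functions once the two are close, which lowers the complex and the transition state by a few kcal/mol against the separated molecules (basis-set superposition).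

Where does the step lead? The two ends of the path show a reaction energy of -69.2 kcal/mol at ωB97M-V/def2-TZVP//B3LYP-D3(BJ)/def2-SVP in the gas phase, in electronic energy, between the minima at the two ends of the path. The same ends also show a reaction energy of -67.0 kcal/mol at B3LYP-D3(BJ)/def2-SVP in the gas phase, in electronic energy, between the minima at the two ends of the path. The separated molecules give a reaction energy of -74.9 kcal/mol at ωB97M-V/def2-TZVP//B3LYP-D3(BJ)/def2-SVP in the gas phase, in electronic energy, between the separate, relaxed molecules of the two sides. The blind forecast of -58.0 kcal/mol for the reaction energy in electronic energy between the separate, relaxed molecules of the two sides at ωB97M-V/def2-TZVP//B3LYP-D3(BJ)/def2-SVP in the gas phase was 16.9 kcal/mol too high.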